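Student: How high is the barrier for moving a hydrogen from carbon to the neighbouring nitrogen in this cyclic urea, and what can I say about it from related reactions alone?

Tutor: Start with the drawings. The reactant is `O=C1NCCCN1`, a six-membered ring in which two nitrogen atoms flank a carbonyl carbon and three methylene carbons close the loop. With labels it reads `O=C1NCC[CH2:3][NH:1]1`. N1 is a ring nitrogen that carries one hydrogen, and C3 is the methylene carbon bonded directly to it. H3 is one of the hydrogens on C3. The product is `O=C1NCC[CH-:3][NH2+:1]1`. Now N1 bears two hydrogens and a formal positive charge, while C3 keeps one hydrogen and a formal negative charge. Two bonds change: N1-H3 forms and C3-H3 breaks. N1 and C3 are direct neighbours, so at the transition state the reacting atoms N1, C3 and H3 form a ring of three atoms.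

Which reactions count as relatives of this one? What makes these reactions one class: N1-H3 forms, and C3-H3 breaks; one reactant molecule; the data set of Grambow, Pattanaik and Green, computed anew at B3LYP-D3(BJ)/def2-SVP. Nothing else is shared by rule. The numbers of the class are counted over 52 of the reactions of this class from the data set of Grambow, Pattanaik and Green that we have computed anew, drawn by lot, each with a path of our own that joins its two ends.

Before we lean on such a collection we need a convention for the energies: unless something else is named, an energy here is an electronic energy at ωB97M-V/def2-TZVP on geometries from B3LYP-D3(BJ)/def2-SVP in the gas phase, and a barrier is counted from the minimum at the reactant end of the path. How close does the collection come when it is asked about its own members? The test yields a mean absolute error of 7.1 kcal/mol for the card's own estimate of the barrier in electronic energy (the median of the other members), each member left out in turn. In the same test, for 25% of the members the left-out estimate lies within two kcal/mol of the calculated barrier.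

Where does the class sit? Our anchor is a median barrier of the class of 75.6 kcal/mol in electronic energy above the minimum at the reactant end of the path. Toward the bottom of the spread stands a 10th-percentile barrier of the class of 66.1 kcal/mol. For the energy change from end to end, the counted reactions have a median reaction energy of the class of 49.7 kcal/mol in electronic energy.

What does that say about our cyclic urea? Here the class card's estimate of 75.5 kcal/mol for the barrier in electronic energy above the minimum at the reactant end of the path at ωB97M-V/def2-TZVP//B3LYP-D3(BJ)/def2-SVP in the gas phase, made without this reaction, came out 12.3 kcal/mol too low. That number is a statistic carried over from relatives; the path of this molecule itself speaks next. Its own saddle point gives a barrier of 87.8 kcal/mol in electronic energy above the minimum at the reactant end of the path at ωB97M-V/def2-TZVP//B3LYP-D3(BJ)/def2-SVP in the gas phase. How does the charge-separated product stand against the reactant? The two minima are separated by a reaction energy of 72.3 kcal/mol in electronic energy between the minima at the two ends of the path at ωB97M-V/def2-TZVP//B3LYP-D3(BJ)/def2-SVP in the gas phase. As for the position of the saddle point along the path, the transition state is late.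

Now the geometry of the small ring. How long are the two bonds to H3 at the top? Among the relatives, the spread for the new bond runs from a 10th-percentile N1-H3 length of 1.14 Å at the transition states of the class to a 90th-percentile N1-H3 length of 1.27 Å. Carried over to our case, the class card's estimate of 1.19 Å for N1-H3 at the transition state, made without this reaction, came out 0.10 Å too long. For the other bond, the class card's estimate of 1.39 Å for C3-H3 at the transition state, made without this reaction, came out 0.16 Å too short. The optimised saddle point of this reaction has lengths of 1.09 Å for N1-H3 and 1.55 Å for C3-H3 at the transition state.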